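What has to happen to the bonds in `CC(=O)[C:7]#[N+:4][S-:8].C1CC1[C:2](C1CC1)=[O:3]>>CC(=O)[C:7]1=[N:4][S:8][O:3][C:2]1(C1CC1)C1CC1`, and how do I read the barrier of this step?

The bonds to make are C7-C2, from the nitrile carbon to the carbonyl carbon, and S8-O3, from the sulfur to the carbonyl oxygen. As drawn, from left to right, this step is a 1,3-dipolar cycloaddition of a nitrile sulfide to a carbonyl group. This way round is one of two ways in which these two partners could add; calculation alone does not settle which way such partners take in an experiment.

One molecule is a nitrile sulfide with a chain of three atoms, C7, N4 and S8. C7 carries an acetyl group and is triply bonded to N4. N4 bears a formal positive charge, and S8, bonded to N4 alone, bears a formal negative charge. The other molecule is a ketone: its carbonyl carbon C2 carries two cyclopropyl rings and is doubly bonded to O3. No bond is broken outright. C7-N4 goes from triple to double as drawn, and C2-O3 drops to a single bond. What is new in the product is a five-membered ring made of C7, N4, S8, O3 and C2, with no formal charge on N4 or S8. C2 now bears O3, C7 and its two cyclopropyl rings, and S8 is bonded to both N4 and O3.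

Harmonic frequencies, geometries and energies all come from B3LYP-D3(BJ)/def2-SVP; ideal gases, 1 atm each, 298.15 K; both barriers are heights above the separated molecules; throughout this class two molecules meet at the saddle point. Three terms lead from the electronic barrier to the free energy of activation: zero-point energy, thermal enthalpy, and minus the temperature times the entropy, each as a change. This step's barrier goes from 15.1 kcal/mol in electronic energy to 29.6 kcal/mol in free energy: by +14.5 kcal/mol. Two molecules become one unit at the saddle point, so free motion turns into vibration: the entropy term alone comes to +14.5 kcal/mol. In the 52 steps counted for this class the median correction is +13.8 kcal/mol, four in five from +12.3 kcal/mol to +15.1 kcal/mol; this step's correction lies inside that range. Expect a further step's barrier in free energy to be its electronic barrier plus 13.8 kcal/mol, with a margin of 1.5 kcal/mol, as in at least four of five counted steps of the class. The rule's answer for this step is 28.9 kcal/mol, the calculated barrier 29.6 kcal/mol; they part by 0.7 kcal/mol: inside the margin.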